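Student: When someone quotes the barrier for this ring closure, which number do they mean?

Tutor: Let us begin with the molecule as drawn, `FC(F)(F)/[C:1](=[CH:5]/[CH:8]=[CH2:2])[CH:9]=[CH2:4]`. C1 carries the trifluoromethyl group and is joined to C5 and to C9. The chain runs from the methylene end C2 through C8, C5, C1 and C9 to the other methylene end C4. In the product `FC(F)(F)[C:1]1=[CH:9][CH2:4][CH2:2][CH:8]=[CH:5]1` the bond C2-C4 forms, so a six-membered ring closes. C2-C8 drops to a single bond, and C9-C4 drops to a single bond too. C5-C1 drops to a single bond, while C8-C5 rises to a double bond and C1-C9 rises to a double bond. The trifluoromethyl group stays on a doubly bonded carbon on both sides of the arrow.

A forecaster who saw only these structures reasoned that the middle double bond already places the two ends on the same side, and that no isomerisation would be needed. It reasoned that conjugation would be disrupted before the new bond pays anything back, so a climb typical of such triene closures was expected. The forecaster thought the trifluoromethyl group, standing on an inner carbon, should change the climb only slightly, perhaps upward. For the reaction energy, the forecaster argued that a pi bond would be traded for a sigma bond, and that the balance should be downhill.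

Now a convention is needed: energies are given in electronic energy at ωB97M-V/def2-TZVP//B3LYP-D3(BJ)/def2-SVP in the gas phase, unless something else is named, and a barrier is counted from the reactant at its lowest located minimum. For the saddle point the calculation gives a barrier in electronic energy above the reactant at its lowest located minimum at ωB97M-V/def2-TZVP//B3LYP-D3(BJ)/def2-SVP in the gas phase that comes to 29.0 kcal/mol. On the height of the climb, the blind forecast of 30.0 kcal/mol for the barrier in electronic energy above the reactant at its lowest located minimum at ωB97M-V/def2-TZVP//B3LYP-D3(BJ)/def2-SVP in the gas phase lies 1.0 kcal/mol over the calculated value and counts as a hit. Across the whole step there is a reaction energy in electronic energy between the separate, relaxed molecules of the two sides at ωB97M-V/def2-TZVP//B3LYP-D3(BJ)/def2-SVP in the gas phase that comes to -22.2 kcal/mol. The blind forecast of -13.0 kcal/mol for the reaction energy in electronic energy between the separate, relaxed molecules of the two sides at ωB97M-V/def2-TZVP//B3LYP-D3(BJ)/def2-SVP in the gas phase lies 9.2 kcal/mol over the calculated value.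

The same saddle point can be quoted in other kinds of energy. Zero-point energy is the vibrational energy that a molecule keeps even in its lowest vibrational state. With that term included, going from electronic energy to electronic energy with zero-point energy at B3LYP-D3(BJ)/def2-SVP in the gas phase moves the barrier, counted from the reactant at its lowest located minimum, by 0.3 kcal/mol, which counts as about the same. As for the enthalpy, going from electronic energy to enthalpy at B3LYP-D3(BJ)/def2-SVP in the gas phase moves the barrier, counted from the reactant at its lowest located minimum, by 1.0 kcal/mol, which counts as about the same. With the harmonic treatment of all modes, going from electronic energy to free energy (harmonic, 1 atm) at B3LYP-D3(BJ)/def2-SVP in the gas phase moves the barrier, counted from the reactant at its lowest located minimum, by 0.1 kcal/mol, which counts as about the same. The final variant changes the treatment of the low modes and the standard state, and the result is a barrier in free energy (low modes after Grimme, 1 M) above the reactant at its lowest located minimum at ωB97M-V/def2-TZVP//B3LYP-D3(BJ)/def2-SVP in the gas phase that comes to 29.3 kcal/mol.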